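Here is the step as drawn: `CC(=O)c1ccc(/[N:7]=[CH:8]/[O:5][C:9](C)=O)cc1>>CC(=O)c1ccc([N:7]([C:9](C)=O)[CH:8]=[O:5])cc1`. On the left, N7 carries the benzene ring with its acetyl group at the para position, and N7 is double-bonded to C8. C8 holds one hydrogen and O5, and O5 carries the acetyl carbon C9. On the right, N7 holds the ring, C9 and C8, and C8 is now a formyl carbon with O5 as its carbonyl oxygen. As drawn, from left to right, this step is a Mumm rearrangement. So the acetyl group moves from oxygen to nitrogen: N7-C9 forms and O5-C9 breaks. C8-O5 rises to a double bond, and C8-N7 drops to a single bond.

How high is the climb from left to right? When someone hands me a barrier, I also ask which barrier it is. What happens to the number for one and the same saddle point when the kind of energy changes, and when the count starts somewhere else?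

A convention comes before any number: unless something else is named, an energy here is an electronic energy at ωB97M-V/def2-TZVP on geometries from B3LYP-D3(BJ)/def2-SVP in the gas phase, and a barrier is counted from the reactant at its lowest located minimum. For this step the calculation gives a barrier of 24.9 kcal/mol in electronic energy above the reactant at its lowest located minimum at ωB97M-V/def2-TZVP//B3LYP-D3(BJ)/def2-SVP in the gas phase. With zero-point energy in the count, the step stands at a barrier of 24.1 kcal/mol in electronic energy with zero-point energy above the reactant at its lowest located minimum at ωB97M-V/def2-TZVP//B3LYP-D3(BJ)/def2-SVP in the gas phase.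

Enthalpy is the next kind. The enthalpy of activation is the heat a molecule has to take up at constant pressure to go from the reactant to the transition state. Here the saddle point sits at a barrier of 23.8 kcal/mol in enthalpy above the reactant at its lowest located minimum at ωB97M-V/def2-TZVP//B3LYP-D3(BJ)/def2-SVP in the gas phase. Going from electronic energy to enthalpy at B3LYP-D3(BJ)/def2-SVP in the gas phase lowers the barrier, counted from the reactant at its lowest located minimum, by 1.2 kcal/mol.

Then comes free energy, where the step shows a barrier of 24.8 kcal/mol in free energy (harmonic, 1 atm) above the reactant at its lowest located minimum at ωB97M-V/def2-TZVP//B3LYP-D3(BJ)/def2-SVP in the gas phase. Going from electronic energy to free energy (harmonic, 1 atm) at B3LYP-D3(BJ)/def2-SVP in the gas phase moves the barrier, counted from the reactant at its lowest located minimum, by 0.1 kcal/mol, which counts as about the same. The low modes can be handled another way, and that treatment yields a barrier of 24.6 kcal/mol in free energy (low modes after Grimme, 1 atm) above the reactant at its lowest located minimum at ωB97M-V/def2-TZVP//B3LYP-D3(BJ)/def2-SVP in the gas phase. Going from electronic energy to free energy (low modes after Grimme, 1 atm) at B3LYP-D3(BJ)/def2-SVP in the gas phase moves the barrier, counted from the reactant at its lowest located minimum, by 0.3 kcal/mol, which counts as about the same. The last choice is the standard state. The two treatments then give a barrier of 24.8 kcal/mol in free energy (harmonic, 1 M) above the reactant at its lowest located minimum at ωB97M-V/def2-TZVP//B3LYP-D3(BJ)/def2-SVP in the gas phase and a barrier of 24.6 kcal/mol in free energy (low modes after Grimme, 1 M) above the reactant at its lowest located minimum at ωB97M-V/def2-TZVP//B3LYP-D3(BJ)/def2-SVP in the gas phase.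

Now the starting point. One molecule rearranges here, so there are no separated partners to count from. The minimum at the reactant end of the path is a starting point of its own. Counted from there, the saddle point stands at a barrier of 20.5 kcal/mol in electronic energy above the minimum at the reactant end of the path at ωB97M-V/def2-TZVP//B3LYP-D3(BJ)/def2-SVP in the gas phase.

Where does the step lead? The step has a reaction energy in electronic energy between the minima at the two ends of the path at ωB97M-V/def2-TZVP//B3LYP-D3(BJ)/def2-SVP in the gas phase that comes to -13.9 kcal/mol. The path has a reaction energy in electronic energy between the minima at the two ends of the path at B3LYP-D3(BJ)/def2-SVP in the gas phase that comes to -15.4 kcal/mol.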